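How does the carbon of this nitronate come to be bonded to the aldehyde carbon, and how high is the climb?

Let us go slowly, and begin at the reactant end of the path, with the structures as they are drawn on the left of this reaction: `[O-][N+:7]([O-])=[C:3](c1ccc(Br)cc1)c1ccc(Br)cc1.[CH2:1]=[O:9]>>O=[N+:7]([O-])[C:3](c1ccc(Br)cc1)(c1ccc(Br)cc1)[CH2:1][O-:9]`. The step drawn here, read from left to right, is an addition of a nitronate to an aldehyde, the carbon-carbon step of the Henry reaction. One word on terms: by bond order is meant the Wiberg bond order in the IAO basis.

Now read the left side atom by atom. One molecule is `[O-][N+:7]([O-])=[C:3](c1ccc(Br)cc1)c1ccc(Br)cc1`. Its carbon C3 bears two bromophenyl rings and is drawn with a double bond to N7. N7 carries a positive charge and two oxygens, each drawn with a negative charge. Each of the two rings has six carbon atoms and holds a bromine atom opposite its point of attachment. The other molecule is `[CH2:1]=[O:9]`, in which C1 is drawn with a double bond to O9 and bears two hydrogens.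

Now read the right side, `O=[N+:7]([O-])[C:3](c1ccc(Br)cc1)(c1ccc(Br)cc1)[CH2:1][O-:9]`. C3 still bears both rings and N7, and it now holds C1 as well, through the new bond C3-C1. C1 is joined to O9 by a single bond, and O9 carries a negative charge. One oxygen on N7 is drawn neutral, with a double bond to N7, and the other keeps its negative charge. Comparing the two sides, C3-C1 forms, C3-N7 drops to a single bond, and C1-O9 drops to a single bond. The bond to keep an eye on along the path is C3-C1, which joins the two molecules.

A word on the energies: unless something else is named, barriers are counted from the complex of the two partners and given in electronic energy, in a conductor-like polarizable continuum model of dimethyl sulfoxide, at B3LYP-D3(BJ)/ma-def2-SVP (with p functions on hydrogen); the geometries were optimised in that medium too.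

Look at the distance between C3 and C1. 23% into the stretch of the path in which the bonds change, the electronic energy at B3LYP-D3(BJ)/ma-def2-SVP (with p functions on hydrogen) in a conductor-like polarizable continuum model of dimethyl sulfoxide stands at 2.9 kcal/mol above the complex of the two partners; C3-C1 is 2.52 Å long (bond order 0.12).

Where on the path does C3-C1 pass the middle of its change? C3-C1 is half changed at 68% of the stretch of the path in which the bonds change.

And where does the transition state lie? The transition state is reached at 77% of that stretch.

Look at C3-C1 once more, at that place. 77% into the stretch of the path in which the bonds change, the electronic energy at B3LYP-D3(BJ)/ma-def2-SVP (with p functions on hydrogen) in a conductor-like polarizable continuum model of dimethyl sulfoxide stands at 8.1 kcal/mol above the complex of the two partners; C3-C1 is 1.90 Å long (bond order 0.55). For the step as a whole, the calculation has a reaction energy that comes to 7.0 kcal/mol between the minima at the two ends of the path, in electronic energy at B3LYP-D3(BJ)/ma-def2-SVP (with p functions on hydrogen) in a conductor-like polarizable continuum model of dimethyl sulfoxide.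

How far has C3-C1 come at the transition state? At the transition state the forming bond stands at 67% of its change in bond order; under 40% counts as early and over 60% as late, so it is late; the per cent of the stretch measures something else, the place on the way. The path runs in one stage.

And how high is the barrier of this step? The calculation gives a barrier of 8.1 kcal/mol above the complex of the two partners, in electronic energy at B3LYP-D3(BJ)/ma-def2-SVP (with p functions on hydrogen) in a conductor-like polarizable continuum model of dimethyl sulfoxide. Beside it stands a barrier of 7.3 kcal/mol above the complex of the two partners, in electronic energy at ωB97M-V/def2-TZVP//B3LYP-D3(BJ)/ma-def2-SVP (with p functions on hydrogen) in a conductor-like polarizable continuum model of dimethyl sulfoxide.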